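What is the barrier of the step `CO[c:2]1o[cH:8][cH:3][cH:4]1.c1coc(C[CH:9]=[O:5])n1>>CO[C@:2]12O[C@H:8]([CH:3]=[CH:4]1)[C@H:9](Cc1ncco1)[O:5]2`, and what does that number depend on?

In `CO[c:2]1o[cH:8][cH:3][cH:4]1`, C2 carries the methoxy group and the ring oxygen, and C8 carries a hydrogen and the same ring oxygen. In `c1coc(C[CH:9]=[O:5])n1`, C9 is the aldehyde carbon, O5 is its oxygen, and a methylene group joins C9 to the oxazole ring. As drawn, from left to right, this step is a hetero-Diels-Alder reaction of a diene with a heterodienophile. As drawn, two bonds form, C8-C9 and C2-O5. C9-O5 drops to a single bond, C3-C4 rises to a double bond, and C8-C3 and C4-C2 drop to single bonds. C2 then bears three oxygen atoms. The transition state is endo, and its reacting atoms form a ring of six atoms.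

The forecaster reasoned that an unactivated aldehyde would be a poor dienophile and that a furan would be a reluctant diene. The forecaster thought the methoxy group would help, but it judged that both handicaps would remain. For the reaction energy, the forecaster reasoned that the step would give up a strong carbon-oxygen double bond and the special stabilisation of the furan ring. It reasoned that the two new single bonds and the added stabilisation at C2 would be the only compensation. The forecaster expected the step to release energy all the same.

The question now is how high the climb comes out. The setting, unless another is named: electronic energy, ωB97M-V/def2-TZVP//B3LYP-D3(BJ)/def2-SVP, the gas phase, with a barrier measured from the separated molecules. The calculation gives a barrier that comes to 10.9 kcal/mol in electronic energy above the separated molecules at ωB97M-V/def2-TZVP//B3LYP-D3(BJ)/def2-SVP in the gas phase. The blind forecast of 24.0 kcal/mol for the barrier in electronic energy above the separated molecules at ωB97M-V/def2-TZVP//B3LYP-D3(BJ)/def2-SVP in the gas phase proved 13.1 kcal/mol too high.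

Across levels of theory, one set of structures, the saddle point and the minima on both sides as optimised at B3LYP-D3(BJ)/def2-SVP, gives a barrier in electronic energy above the separated molecules in the gas phase of 8.4 kcal/mol at B3LYP-D3(BJ)/def2-SVP, 6.7 kcal/mol at B3LYP-D3(BJ)/6-31G(d), 12.5 kcal/mol at B3LYP-D3(BJ)/def2-TZVP, 5.2 kcal/mol at PBE0-D3(BJ)/def2-SVP and 10.9 kcal/mol at ωB97M-V/def2-TZVP. For a change of basis set, with B3LYP-D3(BJ)/def2-SVP as the reference, B3LYP-D3(BJ)/6-31G(d)//B3LYP-D3(BJ)/def2-SVP gives a barrier, counted from the separated molecules, that is 1.7 kcal/mol lower, in electronic energy in the gas phase, and with B3LYP-D3(BJ)/def2-SVP as the reference, B3LYP-D3(BJ)/def2-TZVP//B3LYP-D3(BJ)/def2-SVP gives a barrier, counted from the separated molecules, that is 4.1 kcal/mol higher, in electronic energy in the gas phase. For a change of functional, with B3LYP-D3(BJ)/def2-SVP as the reference, PBE0-D3(BJ)/def2-SVP//B3LYP-D3(BJ)/def2-SVP gives a barrier, counted from the separated molecules, that is 3.2 kcal/mol lower, in electronic energy in the gas phase.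

The final variable for the barrier is the surrounding medium: the barrier, counted from the separated molecules, rises by 3.4 kcal/mol on the way from the gas phase into a conductor-like polarizable continuum model of acetonitrile, at B3LYP-D3(BJ)/def2-SVP, in electronic energy, and the barrier, counted from the separated molecules, rises by 3.3 kcal/mol on the way from the gas phase into the SMD (solvation model based on density) continuum model of acetonitrile, at B3LYP-D3(BJ)/def2-SVP, in electronic energy. For the second solvent, the barrier, counted from the separated molecules, rises by 1.8 kcal/mol on the way from the gas phase into a conductor-like polarizable continuum model of toluene, at B3LYP-D3(BJ)/def2-SVP, in electronic energy, and the barrier, counted from the separated molecules, rises by 1.5 kcal/mol on the way from the gas phase into the SMD (solvation model based on density) continuum model of toluene, at B3LYP-D3(BJ)/def2-SVP, in electronic energy.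

Beyond the saddle point lies the product. The step has a reaction energy of -3.5 kcal/mol in electronic energy between the minima at the two ends of the path at ωB97M-V/def2-TZVP//B3LYP-D3(BJ)/def2-SVP in the gas phase. It also shows a reaction energy of 3.6 kcal/mol in electronic energy between the minima at the two ends of the path at B3LYP-D3(BJ)/def2-SVP in the gas phase. The calculation adds a reaction energy of -8.9 kcal/mol in electronic energy between the separate, relaxed molecules of the two sides at ωB97M-V/def2-TZVP//B3LYP-D3(BJ)/def2-SVP in the gas phase. The blind forecast of -6.0 kcal/mol for the reaction energy in electronic energy between the separate, relaxed molecules of the two sides at ωB97M-V/def2-TZVP//B3LYP-D3(BJ)/def2-SVP in the gas phase proved 2.9 kcal/mol too high.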